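Look at the labels in `C[C:5]1(C)[O:4]O[C@H:2]1[OH:8]>>C[C:5](C)([OH:8])[CH:2]1O[O:4]1`: which bonds have to be made and broken? Two carbon-oxygen bonds form and two carbon-oxygen bonds break: this pattern the step shares with the other members of its class, steps that start from one molecule, all from two public data sets, all recomputed alike. Of a structure only the changing bonds, and which of them have an atom in common, decide on membership; 9 non-hydrogen atoms is the largest member's size.

Now put the labels on those four bonds for yourself. C5-O8 forms and C2-O4 forms, while C5-O4 breaks and C2-O8 breaks. What are you starting from? The reactant is a single saturated ring of four atoms: two neighbouring carbons and two neighbouring oxygens, the oxygens making a peroxide link. What sits on the reacting atoms? C5 carries two methyl groups and is bonded to C2 and to the ring oxygen O4. C2 carries one hydrogen and the hydroxyl oxygen O8, and the drawing marks its configuration. O4 is bonded to the second ring oxygen, which bears no label. At the saddle point the reacting atoms form a ring of four atoms: C5, O8, C2 and O4. And what is new in the product? A ring of three atoms, made of C2, O4 and the unlabelled oxygen, is a dioxirane. C5 stands outside that ring and now bears O8 as its hydroxyl group, beside its two methyl groups.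

Gas phase, electronic energies, barriers from the minimum at the reactant end of the path; the geometries come from B3LYP-D3(BJ)/def2-SVP. The barrier of this step: 72.0 kcal/mol at B3LYP-D3(BJ)/def2-SVP; 72.7 kcal/mol at ωB97M-V/def2-TZVP; the move, +0.7 kcal/mol. Among the 127 steps of its class computed alike the median move is +3.4 kcal/mol; between +0.9 kcal/mol and +5.3 kcal/mol lie eight of ten: this step lies under the lower end of that span. For a next step computed alike expect the barrier at ωB97M-V/def2-TZVP within 2.5 kcal/mol of its barrier at B3LYP-D3(BJ)/def2-SVP plus the class's median: it held in eight of ten or more of these steps. Left as it stands, this step's 72.0 kcal/mol at B3LYP-D3(BJ)/def2-SVP lies 0.7 kcal/mol from its barrier at ωB97M-V/def2-TZVP; the class's median added gives a sum of 75.4 kcal/mol, 2.7 kcal/mol away: outside the allowance; here the barrier at B3LYP-D3(BJ)/def2-SVP taken as it is lies nearer than the sum. The 127 steps counted include this step.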